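Student: In `[N-:7]=[N+:1]=[O:3].c1cncc([C:4]#[CH:9])c1>>c1cncc(-[c:4]2[o:3][n:1][n:7][cH:9]2)c1`, what has to happen between the two molecules, and what barrier goes with it?

Tutor: Two bonds have to be made, O3-C4 and N7-C9, and none is broken as drawn. The step drawn here, read from left to right, is a 1,3-dipolar cycloaddition of nitrous oxide to an alkyne.

Look at nitrous oxide, `[N-:7]=[N+:1]=[O:3]`, as a chain of three atoms. N1 stands in the middle and carries the formal positive charge. O3 is doubly bonded to it at one end, and N7 is doubly bonded to it at the other end, with the formal negative charge. The alkyne, `c1cncc([C:4]#[CH:9])c1`, holds the triple bond C4-C9. C9 is the terminal carbon and bears a hydrogen, while C4 bears a pyridine ring, attached at a carbon meta to the ring nitrogen. In the product, `c1cncc(-[c:4]2[o:3][n:1][n:7][cH:9]2)c1`, a new five-membered ring holds O3, N1, N7, C9 and C4, and the formal charges are gone. C4 now bears O3 and the pyridine ring, and C9 bears N7 and its hydrogen. In a drawing with alternating double bonds, O3-N1 drops to a single bond and C4-C9 is a double bond.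

The geometries come from B3LYP-D3(BJ)/def2-SVP; the barriers, electronic energies in the gas phase, count from the separated molecules. The barrier of this step: 23.1 kcal/mol at B3LYP-D3(BJ)/def2-SVP; 28.9 kcal/mol at ωB97M-V/def2-TZVP; the move, +5.8 kcal/mol. In its class the 119 steps computed alike have a median move of +5.5 kcal/mol; the middle eight tenths reach from +5.1 kcal/mol to +5.8 kcal/mol: this step lies at the upper edge of that span. To estimate the barrier at ωB97M-V/def2-TZVP of a next step computed alike, take its barrier at B3LYP-D3(BJ)/def2-SVP, add the median of the class and keep 0.4 kcal/mol as allowance; eight of ten or more of the counted steps lay inside. This step's own two misses: 5.8 kcal/mol with nothing added, 0.3 kcal/mol with the median added (28.6 kcal/mol against 28.9 kcal/mol); the second is within the allowance. This step is itself among the 119 steps counted.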